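The step is drawn as `C[C@@H:5]1[C:7](C2CC2)=[CH:3][CH2:4][S:2]1(=O)=O>>C/[CH:5]=[C:7](\C1CC1)[CH:3]=[CH2:4].O=[S:2]=O`. The reactant is a five-membered ring in which the sulfur atom S2 carries two oxygen atoms and is bonded to C4 and C5. C4 is a methylene carbon attached to C3, one end of the ring double bond. C5 carries a methyl group and one hydrogen and is a stereocentre as drawn. C7, the neighbour of C5, carries a cyclopropyl group and forms the other end of the double bond.

The step drawn here, read from left to right, is a cheletropic loss of sulfur dioxide from a 3-sulfolene to a diene.

On the right of the arrow, S2 has left with both of its oxygen atoms, so C5-S2 and C4-S2 both break. C5-C7 rises to a double bond, C3-C4 rises to a double bond, and C7-C3 drops to a single bond. The saddle point and the minima on both sides were optimised at B3LYP-D3(BJ)/def2-SVP in the gas phase, and every other level named below is a single point on those geometries. How high is the barrier at each level? What does the reaction energy come to at each level? And how far does each single point stand from the level of the geometries?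

The energies need a convention: unless something else is named, an energy here is an electronic energy at B3LYP-D3(BJ)/def2-SVP in the gas phase, and a barrier is counted from the reactant at its lowest located minimum. For the step itself, the calculation arrives at a barrier in electronic energy above the reactant at its lowest located minimum at B3LYP-D3(BJ)/def2-SVP in the gas phase that comes to 18.2 kcal/mol. The first single point yields a barrier in electronic energy above the reactant at its lowest located minimum at B3LYP/def2-SVP//B3LYP-D3(BJ)/def2-SVP in the gas phase that comes to 18.7 kcal/mol. The next one brings a barrier in electronic energy above the reactant at its lowest located minimum at B3LYP-D3(BJ)/def2-TZVP//B3LYP-D3(BJ)/def2-SVP in the gas phase that comes to 23.9 kcal/mol. The series continues with a barrier in electronic energy above the reactant at its lowest located minimum at M06-2X/6-31G(d)//B3LYP-D3(BJ)/def2-SVP in the gas phase that comes to 29.1 kcal/mol. It closes with a barrier in electronic energy above the reactant at its lowest located minimum at PBE0-D3(BJ)/def2-TZVP//B3LYP-D3(BJ)/def2-SVP in the gas phase that comes to 31.2 kcal/mol.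

Now the two ends of the step. The optimised structures have a reaction energy of 11.5 kcal/mol in electronic energy between the separate, relaxed molecules of the two sides at B3LYP-D3(BJ)/def2-SVP in the gas phase. The first single point yields a reaction energy of 3.9 kcal/mol in electronic energy between the separate, relaxed molecules of the two sides at B3LYP/def2-SVP//B3LYP-D3(BJ)/def2-SVP in the gas phase. The next one brings a reaction energy of 15.4 kcal/mol in electronic energy between the separate, relaxed molecules of the two sides at B3LYP-D3(BJ)/def2-TZVP//B3LYP-D3(BJ)/def2-SVP in the gas phase. The series continues with a reaction energy of 18.8 kcal/mol in electronic energy between the separate, relaxed molecules of the two sides at M06-2X/6-31G(d)//B3LYP-D3(BJ)/def2-SVP in the gas phase. It closes with a reaction energy of 27.2 kcal/mol in electronic energy between the separate, relaxed molecules of the two sides at PBE0-D3(BJ)/def2-TZVP//B3LYP-D3(BJ)/def2-SVP in the gas phase.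

What remains is the distance of each single point from the level of the geometries, taken for the barrier and in the same order. Set against B3LYP-D3(BJ)/def2-SVP, B3LYP/def2-SVP//B3LYP-D3(BJ)/def2-SVP moves the barrier, counted from the reactant at its lowest located minimum, by 0.5 kcal/mol, which counts as about the same, both in electronic energy in the gas phase. Next, set against B3LYP-D3(BJ)/def2-SVP, B3LYP-D3(BJ)/def2-TZVP//B3LYP-D3(BJ)/def2-SVP raises the barrier, counted from the reactant at its lowest located minimum, by 5.6 kcal/mol, both in electronic energy in the gas phase. Then, set against B3LYP-D3(BJ)/def2-SVP, M06-2X/6-31G(d)//B3LYP-D3(BJ)/def2-SVP raises the barrier, counted from the reactant at its lowest located minimum, by 10.9 kcal/mol, both in electronic energy in the gas phase. Finally, set against B3LYP-D3(BJ)/def2-SVP, PBE0-D3(BJ)/def2-TZVP//B3LYP-D3(BJ)/def2-SVP raises the barrier, counted from the reactant at its lowest located minimum, by 13.0 kcal/mol, both in electronic energy in the gas phase.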